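`[F:7][C:1][F:8].CC(C)(C1CCC1)[C:5]#[CH:4]`

The bonds to make are C1-C4 and C1-C5, and the bond to cut back is C4-C5, as this drawing lays out: `[F:7][C:1][F:8].CC(C)(C1CCC1)[C:5]#[CH:4]>>CC(C)(C1CCC1)[C:5]1=[CH:4][C@@:1]1([F:7])[F:8]`. The step drawn here, read from left to right, is an addition of a singlet carbene to an alkyne (a cyclopropene forms). On the left stand two molecules. One is difluorocarbene, a single carbon, C1, that carries two fluorine atoms, F7 and F8, and no hydrogen. The other is a terminal alkyne. C4 is its end carbon and carries a hydrogen, and C5 is its partner in the triple bond. C5 is attached to a carbon that bears two methyl groups and a cyclobutyl ring. On the right stands one molecule, a cyclopropene with two fluorine atoms on its saturated ring carbon. The new ring holds three carbon atoms. Both new bonds start from the same atom, C1, and end on the two former alkyne carbons, C4 and C5. C4-C5 drops to a double bond inside the ring. No bond is drawn as lost outright, and no atom leaves either molecule. In the product, C1 has four bonds: two within the ring and two to fluorine. Reaction energies are differences between the separate, relaxed molecules of the two sides; both levels are run on one set of geometries, from B3LYP-D3(BJ)/def2-SVP; the energies are electronic, in the gas phase. The reaction energy of this step is -58.7 kcal/mol at B3LYP-D3(BJ)/def2-SVP, -50.2 kcal/mol at B3LYP-D3(BJ)/def2-TZVP; the shift is +8.5 kcal/mol. Among the 239 steps counted for this class, the shift has a median of +8.1 kcal/mol, eight of ten from +6.8 kcal/mol to +9.2 kcal/mol; among those counted, this step lies inside that span. For a further step of this class, add 8.1 kcal/mol to its reaction energy at B3LYP-D3(BJ)/def2-SVP to estimate the one at B3LYP-D3(BJ)/def2-TZVP, give or take 1.3 kcal/mol (how far the span above reaches from its median); what the margin covers is the shift's spread among the counted steps, not the error of either level. Worked on this step, -58.7 kcal/mol plus 8.1 kcal/mol makes -50.6 kcal/mol; at B3LYP-D3(BJ)/def2-TZVP the calculation gives -50.2 kcal/mol, 0.4 kcal/mol away, inside the margin.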